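The forecaster saw only the drawn structures, the bonds that change, the method and the medium; no computed energy, length or charge was available to it. In the reactant `C[N:2]([O:9][CH:3](C)C)[C:1](=O)O`, N2 carries a methyl group, the carboxyl carbon C1 and the oxygen O9, and O9 is bonded to C3, a carbon with two methyl groups and one hydrogen. In the product `C[N+:2]([O-:9])([C:1](=O)O)[CH:3](C)C`, C3 is attached to N2, which is drawn with a positive formal charge, and O9 is drawn with a negative formal charge and has N2 as its only neighbour. C3-O9 breaks and C3-N2 forms, while N2 and O9 stay bonded to each other throughout.

The forecaster reasoned that the charged product should lie above the neutral reactant where nothing surrounds the molecule to support separated charges. It reasoned that the transition state would have C3 bridging N2 and O9 and would already carry part of that charge separation. The carboxyl group on N2 was thought to draw electron density away from the nitrogen, and the forecaster argued that this would add to the cost of the new bond to C3. The two methyl groups on C3 were expected to help somewhat by spreading positive character over the migrating carbon. From the climb toward the product the forecaster inferred that the transition state should look like the product side, with C3 at roughly equal distances from N2 and O9.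

The geometry of the saddle point comes next. The bond to be made starts the account: the optimised structure has a C3-N2 distance of 1.94 Å at the transition state, set against a C3-N2 distance of 1.57 Å at the product end of the path. The blind forecast of 2.02 Å for C3-N2 at the transition state was 0.08 Å too long, which counts as a hit. The bond to oxygen begins with a C3-O9 distance of 1.44 Å at the reactant end of the path, and the saddle point shows a C3-O9 distance of 2.05 Å at the transition state. On this second distance, the forecast of 2.00 Å for C3-O9 was 0.05 Å too short, which counts as a hit.

How far each bond has come is a matter of bond orders, and the charges are IAO charges and the bond orders are of Wiberg's kind, in the IAO basis, at B3LYP-D3(BJ)/def2-SVP. In the calculation, C3-N2 has made 49% of its change in bond order at the transition state, and C3-O9 has made 79% of its change in bond order. On average the two forming and breaking bonds stand at 64% of their change in bond order. As to the place of the saddle point along the path, the blind forecast that the transition state would be late holds: the transition state is late.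

The oxygen atom can be followed by its charge: the analysis assigns a charge of -0.31 e on O9 at the reactant end of the path and a charge of -0.61 e on O9 at the transition state.

What remains is the height of the climb. For the energies a convention is needed: unless something else is named, an energy here is an electronic energy at ωB97M-V/def2-TZVP on geometries from B3LYP-D3(BJ)/def2-SVP in the gas phase, and a barrier is counted from the minimum at the reactant end of the path. The product end is reached with a 30.1 kcal/mol reaction energy in electronic energy between the minima at the two ends of the path at ωB97M-V/def2-TZVP//B3LYP-D3(BJ)/def2-SVP in the gas phase. The saddle point stands for a barrier in electronic energy above the minimum at the reactant end of the path at ωB97M-V/def2-TZVP//B3LYP-D3(BJ)/def2-SVP in the gas phase that comes to 77.7 kcal/mol. The blind forecast of 50.0 kcal/mol for the barrier in electronic energy above the minimum at the reactant end of the path at ωB97M-V/def2-TZVP//B3LYP-D3(BJ)/def2-SVP in the gas phase was 27.7 kcal/mol too low.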